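`[CH2:4]=[CH:2][CH:3]=[CH2:8].c1cc(C[CH:7]=[O:1])ccn1`

One change between the two structures: a methyl group replaces a hydrogen on C4 of the diene. Hydrogen member: `[CH2:4]=[CH:2][CH:3]=[CH2:8].c1cc(C[CH:7]=[O:1])ccn1>>c1cc(C[C@@H:7]2[CH2:4][CH:2]=[CH:3][CH2:8][O:1]2)ccn1`. Methyl member: `C/[CH:4]=[CH:2]/[CH:3]=[CH2:8].c1cc(C[CH:7]=[O:1])ccn1>>C[C@@H:4]1[CH:2]=[CH:3][CH2:8][O:1][C@H:7]1Cc1ccncc1`.

Keeping the atoms straight for later. In both reactions C4 and C8 are the two ends of the diene, with C2 and C3 between them. The aldehyde partner brings C7 and O1, and the pyridine ring is attached to C7 through a methylene. Two bonds form: C4-C7 joins one diene end to the carbonyl carbon, and C8-O1 joins the other diene end to the oxygen. That closes a six-membered ring holding one oxygen. In the same step C7-O1 drops to a single bond, C4-C2 and C3-C8 each drop to a single bond, and C2-C3 rises to a double bond. The methyl sits directly on C4, an atom that gains a bond in this step, while C8 at the opposite end carries no group.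

Open questions for myself. What does the methyl do to the barrier? What happens to C4-C7, the bond made at that very carbon? And to C8-O1, at the opposite end of the diene? Does the balance between the two new bonds shift, and does the reaction energy move?

Convention for everything below: unless the sentence names something else, read every energy as electronic energy at ωB97M-V/def2-TZVP on geometries from B3LYP-D3(BJ)/def2-SVP in the gas phase and every barrier as measured from the separated molecules. The members are compared by their exo transition states, and the endo ones are left out. From the hydrogen member to the methyl member the barrier in electronic energy above the separated molecules at ωB97M-V/def2-TZVP//B3LYP-D3(BJ)/def2-SVP in the gas phase goes up by 1.2 kcal/mol, from 24.4 kcal/mol to 25.6 kcal/mol.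

Now the transition states, one bond at a time, starting at the carbon that carries the change. C4-C7 at the transition state of the hydrogen member, 2.05 Å, is shorter than that bond at the transition state of the methyl member, 2.09 Å. Then the bond at the opposite end of the diene. C8-O1 at the transition state of the hydrogen member, 2.05 Å, is longer than that bond at the transition state of the methyl member, 2.00 Å.

Next, bond orders. Here by bond order is meant the Wiberg bond order in the IAO basis, at B3LYP-D3(BJ)/def2-SVP. The mean share of their change in bond order that the two forming bonds have made at the transition state of the hydrogen member, 41%, and that at the transition state of the methyl member, 43%, are about the same. How evenly do the two new bonds change? The hydrogen member shows a synchronicity of 0.86 at the transition state of the hydrogen member. The methyl member shows a synchronicity of 0.91 at the transition state of the methyl member. As for the place of the saddle point along the path, the transition state is central in both members.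

Now the end of the path, with the ring closed. The reaction energy in electronic energy between the separate, relaxed molecules of the two sides at ωB97M-V/def2-TZVP//B3LYP-D3(BJ)/def2-SVP in the gas phase for the hydrogen member, -29.0 kcal/mol, is lower than that for the methyl member, -27.7 kcal/mol.

Back to the barrier for a second reading. The hydrogen member has an 18.5 kcal/mol barrier in electronic energy above the separated molecules at B3LYP-D3(BJ)/def2-SVP in the gas phase for the hydrogen member. The methyl member has a 19.5 kcal/mol barrier in electronic energy above the separated molecules at B3LYP-D3(BJ)/def2-SVP in the gas phase for the methyl member.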